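What the forecaster could see was the pair of drawn structures, the list of bonds that change, and the level and medium of the calculation; what it could not see was any computed number. The structures are these: partner A is `[CH:9]#[N+:2][CH2-:4]`, which bears N2, C4 and C9, and partner B is `C/[CH:3]=[CH:6]/B(OC)OC`, which bears C3 and C6. In partner A, N2 carries the formal positive charge and stands between the methylene carbon C4, drawn with the negative charge, and the terminal carbon C9. In partner B, C6 bears the boron atom with its two methoxy groups, and C3 bears a methyl group. The product `COB(OC)[C@@H:6]1[CH2:4][N:2]=[CH:9][C@H:3]1C` is a five-membered ring. To reach it, C9-C3 forms and C4-C6 forms, the bond between C9 and N2, drawn triple in partner A, becomes double, and the bond between C3 and C6, drawn double in partner B, is drawn single in the ring.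

From these structures alone the forecaster reasoned that the occupied frontier orbital of partner A would be concentrated on C4, which is probably mistaken, since in such a nitrile ylide that orbital is usually taken to be largest on the nitrile carbon, C9. On that premise the forecaster thought that donation from C4 into the empty orbital of the alkene would be the main interaction. The forecaster argued that the vacant orbital on boron should draw electron density out of the double bond, and that the methoxy groups would dampen this pull. C6 was mistakenly expected to be the more electrophilic alkene carbon, and the methyl group to make C3 the less electrophilic end; in fact a π acceptor such as boron makes the far carbon, C3, the more electrophilic one. The forecaster concluded that C4-C6 should be the shorter of the two forming bonds at the saddle point, and that C9-C3 should be the longer. The forecaster judged partner A to be a very reactive species and thought that the boron group would add some activation. A low barrier from the complex of the two partners was expected, with a transition state that should come early, both new bonds still long.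

The calculation locates one saddle point between the complex and the ring: the path has a single stage, and the saddle point carries a single imaginary frequency of 342i cm-1. Its geometry is the place to begin. At the carbon end of partner A, the optimised structure has C9-C3 at 2.31 Å at the transition state. On this distance, the forecast of 2.45 Å for C9-C3 came out 0.14 Å too long, which counts as a hit. The other contact joins the methylene carbon to the boron-bearing carbon, and here the optimised saddle point shows C4-C6 at 2.67 Å. The forecast of 2.15 Å for C4-C6 came out 0.52 Å too short. The guess that C4-C6 would be the shorter of the two forming bonds did not hold. For scale, the ring itself has C9-C3 at 1.52 Å at the product end of the path and C4-C6 at 1.56 Å.

How far the bonding has come is a separate question from the distances, and it needs a definition: by bond order is meant the Wiberg bond order in the IAO basis, by charge the IAO charge, at B3LYP-D3(BJ)/def2-SVP. On that measure C9-C3 has covered 27% of the way to its product bond order at the transition state, and C4-C6 has covered 17% of the way to its product bond order. The double bond of partner B retains a bond order of 1.60 for C3-C6. The flow of charge between the two molecules is also available: partner A has given up 0.15 e of charge at the transition state. On average the two forming bonds stand at 22% of their change in bond order at the transition state. As to where the saddle point lies along the path, the blind forecast that the transition state would be early holds: the transition state is early.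

The energies remain, and their convention has to be fixed beforehand: the level is ωB97M-V/def2-TZVP//B3LYP-D3(BJ)/def2-SVP in the gas phase and the energies are given in electronic energy with zero-point energy, unless something else is named; a barrier is counted from the complex of the two partners. The ring closure comes with a reaction energy in electronic energy with zero-point energy between the minima at the two ends of the path at ωB97M-V/def2-TZVP//B3LYP-D3(BJ)/def2-SVP in the gas phase that comes to -63.4 kcal/mol. Splitting the saddle point into its two molecules, the analysis charges 9.0 kcal/mol of electronic energy to distort partner A into its transition-state shape at B3LYP-D3(BJ)/def2-SVP in the gas phase and 4.2 kcal/mol of electronic energy to distort partner B into its transition-state shape at B3LYP-D3(BJ)/def2-SVP in the gas phase. Against these stands an electronic interaction energy of -12.0 kcal/mol between the two distorted partners at the transition state at B3LYP-D3(BJ)/def2-SVP in the gas phase. For the climb from the complex, the computed result is a barrier of 8.3 kcal/mol in electronic energy with zero-point energy above the complex of the two partners at ωB97M-V/def2-TZVP//B3LYP-D3(BJ)/def2-SVP in the gas phase. Set against that figure, the blind forecast of 9.0 kcal/mol for the barrier in electronic energy with zero-point energy above the complex of the two partners at ωB97M-V/def2-TZVP//B3LYP-D3(BJ)/def2-SVP in the gas phase came out 0.7 kcal/mol too high, which counts as a hit.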